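`C[C:6]#[CH:8].COC(=O)C[S:7][OH:4]>>COC(=O)C[S@:7](/[CH:8]=[CH:6]/C)=[O:4]`

`C[C:6]#[CH:8].C1CCC([S:7][OH:4])C1>>C/[CH:6]=[CH:8]/[S@:7](C1CCCC1)=[O:4]`

The two reactions drawn here belong to one class: read from left to right, each is a syn addition of a sulfenic acid to an alkyne over five centres, giving the vinyl sulfoxide.

One change between the two drawings: the group on S7, which is (methoxycarbonyl)methyl in the (methoxycarbonyl)methyl member and cyclopentyl in the cyclopentyl member. In the (methoxycarbonyl)methyl member, a methylene carbon joins S7 to a methyl ester. In the cyclopentyl member, a ring carbon is bonded straight to S7. That ring is saturated and has five carbons. In both members the varied group sits directly on S7, a reacting atom that takes on a new bond.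

The alkyne is propyne in both: C8 is the terminal carbon and carries one hydrogen, and C6 carries the methyl group. In each sulfenic acid, S7 is bonded to O4, and O4 carries H4.

Same bond changes in both members: O4-H4 breaks, C6-H4 forms, and C8-S7 forms. C6-C8 is drawn as a triple bond in propyne and as a double bond in the product. The S7-O4 link is drawn single in the acid and double in the product.

Each product is a vinyl sulfoxide: S7 bears O4, the varied group and the propenyl chain through C8, with the methyl group on C6 drawn trans to S7.

A gap is called only where it is larger than 1.0 kcal/mol; both members' barriers are counted from the separated molecules; every barrier below is an electronic energy in the gas phase; both levels use one set of geometries, optimised at B3LYP-D3(BJ)/def2-SVP.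

At B3LYP/def2-SVP the calculation gives 20.7 kcal/mol for the (methoxycarbonyl)methyl member and 16.4 kcal/mol for the cyclopentyl member: the cyclopentyl member has the lower barrier, by 4.3 kcal/mol.

At B3LYP-D3(BJ)/def2-SVP, the (methoxycarbonyl)methyl member has a barrier of 13.7 kcal/mol and the cyclopentyl member one of 11.1 kcal/mol; the cyclopentyl member's is the lower by 2.6 kcal/mol.

The change from B3LYP/def2-SVP to B3LYP-D3(BJ)/def2-SVP moves the (methoxycarbonyl)methyl member's barrier by -7.0 kcal/mol and the cyclopentyl member's by -5.3 kcal/mol; taken as the cyclopentyl member's barrier less the (methoxycarbonyl)methyl member's, the gap is -4.3 kcal/mol at B3LYP/def2-SVP and -2.6 kcal/mol at B3LYP-D3(BJ)/def2-SVP, a move of 1.7 kcal/mol.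

With 274 pairs of 197 reactions of this class counted, a barrier's move has a median size of 6.4 kcal/mol, a gap's move one of 0.5 kcal/mol, and eight of ten gaps move by no more than 1.0 kcal/mol; 125 of the pairs have a gap that is called at B3LYP/def2-SVP: at B3LYP-D3(BJ)/def2-SVP the order is kept in 93 of these, turned round in 1 and too close to call in 31; the count takes in this pair too.

When a further pair of the class is taken up, the estimate of the gap at B3LYP-D3(BJ)/def2-SVP is the gap at B3LYP/def2-SVP, to within 1.0 kcal/mol in eight cases of ten; a barrier by itself moves by 6.4 kcal/mol in the median, at least twice as far as a gap (0.5 kcal/mol); these numbers leave aside how near either level comes to the truth.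

This pair's gap moves by 1.7 kcal/mol, beyond the allowance of 1.0 kcal/mol; the order of the two holds, with the cyclopentyl member the lower at B3LYP/def2-SVP as at B3LYP-D3(BJ)/def2-SVP.

How often such an estimate holds was counted on some computed cases of the class; for further cases it may hold less often.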